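`[O-:5][NH+:3]=[CH2:1].C=[CH2:4]`

Student: How high is the barrier of this step, and what do the other levels give for it?

Tutor: Let us read the bonds off the structures. C1-H4 forms and C4-O5 forms, while C4-H4 breaks. The two molecules are `[O-:5][NH+:3]=[CH2:1]` and `C=[CH2:4]`, and they end as one molecule, `C=[CH:4][O:5][NH:3][CH3:1]`. In the drawn reactant O5 carries the negative formal charge and N3 the positive one. O5 becomes attached to the vinyl carbon C4, and the hydrogen H4 that C4 held passes to the methylene carbon C1. C1-N3 drops to a single bond in the drawn product, and both formal charges are gone there. At the saddle point the reacting atoms C1, N3, O5, C4 and H4 form a ring of five atoms.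

The saddle point and the minima on both sides were optimised at B3LYP-D3(BJ)/def2-SVP in the gas phase; each other level is a single point on those geometries. What does such a hydrogen shift with a new bond to oxygen cost? And what does each level say about it?

One convention comes ahead of any energy: barriers are counted from the separated molecules; unless something else is named they are given in electronic energy, in the gas phase, at B3LYP-D3(BJ)/def2-SVP. For the geometry's own level the calculation finds a barrier of 42.4 kcal/mol in electronic energy above the separated molecules at B3LYP-D3(BJ)/def2-SVP in the gas phase. Next to it stands a barrier of 45.6 kcal/mol in electronic energy above the separated molecules at B3LYP/def2-SVP//B3LYP-D3(BJ)/def2-SVP in the gas phase. The third level yields a barrier of 48.9 kcal/mol in electronic energy above the separated molecules at ωB97M-V/def2-TZVP//B3LYP-D3(BJ)/def2-SVP in the gas phase.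

Now the shifts against the geometry's own level, in the same order of levels. Set against B3LYP-D3(BJ)/def2-SVP, B3LYP/def2-SVP//B3LYP-D3(BJ)/def2-SVP raises the barrier, counted from the separated molecules, by 3.2 kcal/mol, both in electronic energy in the gas phase. Set against B3LYP-D3(BJ)/def2-SVP, ωB97M-V/def2-TZVP//B3LYP-D3(BJ)/def2-SVP raises the barrier, counted from the separated molecules, by 6.6 kcal/mol, both in electronic energy in the gas phase.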